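`C[C@@H:3]1[C:2](Cc2ccccc2)=[CH:7][CH2:9][S:6]1(=O)=O`

The bonds to account for are C3-S6 and C9-S6 in the reaction `C[C@@H:3]1[C:2](Cc2ccccc2)=[CH:7][CH2:9][S:6]1(=O)=O>>C/[CH:3]=[C:2](/Cc1ccccc1)[CH:7]=[CH2:9].O=[S:6]=O`. The step drawn here, read from left to right, is a cheletropic loss of sulfur dioxide from a 3-sulfolene to a diene. The reactant is a five-membered ring of four carbon atoms and one sulfur atom, with one carbon-carbon double bond in the ring. Its sulfur atom, S6, carries two oxygen atoms, each doubly bonded, and is joined by single bonds to C3 and C9. C3 bears a methyl group and one hydrogen, and it is the stereocentre of the ring, drawn with a defined configuration. Its neighbour C2 bears a benzyl group and is doubly bonded to C7, which carries one hydrogen. C9 is a methylene carbon between C7 and S6. Two bonds break: C3-S6 is lost and C9-S6 is lost. S6 departs with both of its oxygen atoms as a separate molecule of sulfur dioxide, the second species on the product side. The other species is an open-chain diene whose four-carbon backbone runs C3, C2, C7, C9. In it, C3-C2 rises to a double bond, C7-C9 rises to a double bond, and C2-C7 drops to a single bond. As drawn, the methyl group on C3 and the benzyl group on C2 stand on opposite sides of the C3-C2 double bond, and C3 is no longer a stereocentre. C9 becomes the terminal methylene end of the diene.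
By reaction energy is meant the difference between the separate, relaxed molecules of the two sides; the comparison is of electronic energies in the gas phase; the two levels differ in how the energy is computed, not in the structures: the geometries are those of B3LYP-D3(BJ)/def2-SVP. The reaction energy of this step is 19.4 kcal/mol at M06-2X/def2-TZVP, 20.2 kcal/mol at ωB97M-V/def2-TZVP, a shift of +0.8 kcal/mol. Over 493 counted steps of this class, the median shift is +0.8 kcal/mol, with eight of ten between +0.4 kcal/mol and +1.5 kcal/mol; this step is among those counted and lies inside that span. Given a further step of the class, the estimate of the reaction energy at ωB97M-V/def2-TZVP is the value at M06-2X/def2-TZVP plus 0.8 kcal/mol, allowing 0.7 kcal/mol, that span's farthest reach from its median; the margin tells how well the one level can stand in for the other in this class, not how accurate either is. On this step 19.4 kcal/mol plus 0.8 kcal/mol gives 20.2 kcal/mol, which is the value computed at ωB97M-V/def2-TZVP to the tenth.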